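`C/[N+:8]([CH2-:4])=[CH:1]\C#N.CC(C)(C)[CH:5]=[CH2:2]`

The structures as drawn place a cyano group on C1 and a tert-butyl group on C5: `C/[N+:8]([CH2-:4])=[CH:1]\C#N.CC(C)(C)[CH:5]=[CH2:2]>>CC(C)(C)[C@@H:5]1[CH2:4][N:8](C)[C@H:1](C#N)[CH2:2]1`. The step drawn here, read from left to right, is a 1,3-dipolar cycloaddition of an azomethine ylide to an alkene. In the ylide `[CH2-:4]/[N+:8](C)=[CH:1]/C#N`, N8 carries a methyl group and a formal positive charge; it is joined by a double bond to C1 and by a single bond to C4, a methylene carbon with a formal negative charge. The alkene `[CH2:2]=[CH:5]C(C)(C)C` has its double bond between C5 and C2, and C2 is an unsubstituted methylene end. C1 and C5 each also hold one hydrogen. Two bonds form, C1-C2 and C4-C5, and each joins an end of the ylide to an end of the alkene. C2-C5 drops to a single bond. The double bond at N8 is drawn as a single bond in the product, where N8 and C4 carry no formal charge. In `C[N:8]1[CH2:4][C@@H:5](C(C)(C)C)[CH2:2][C@H:1]1C#N` a five-membered ring of C1, C2, C5, C4 and N8 has closed, with N8 as its one heteroatom. C1 and C5 are stereocentres there, each drawn with a defined configuration. The zero of every barrier is the separated molecules; the structures are the gas-phase ones throughout, and a solvent model is laid on them in single-point calculations; the barriers told here are electronic energies, all at B3LYP-D3(BJ)/def2-SVP. This step has a barrier of 2.3 kcal/mol in the gas phase and one of 3.7 kcal/mol in a conductor-like polarizable continuum model of toluene: the change of medium shifts the barrier by +1.4 kcal/mol. Taking the 112 counted steps of the class together, the median of the shifts is +1.3 kcal/mol, and +1.0 kcal/mol to +1.9 kcal/mol is the span of eight in ten; this step is one of the counted; it lies within that span. With a further step of the class in view, the class's rule gives that step's barrier in the conductor-like model of toluene as the one in the gas phase plus 1.3 kcal/mol, in most cases within 0.6 kcal/mol, the farthest that the span runs from its median; the margin tells how well the one medium's barrier can stand in for the other's, nothing on the continuum model's accuracy. Carried out on this step, the rule gives 2.3 kcal/mol plus 1.3 kcal/mol, that is 3.6 kcal/mol; in the conductor-like model of toluene the calculation finds 3.7 kcal/mol, so that 0.1 kcal/mol lies between the two, inside the margin; without the 1.3 kcal/mol of the rule the gap is 1.4 kcal/mol.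

How often such an estimate holds was counted on some computed cases of the class; for further cases it may hold less often.

The transition state computed for this step is the endo one.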